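A: On seeing `CC(C)(C)[S@@:5](=[O:9])[S:2][CH2:6]c1ccccc1>>CC(C)(C)[S:5][OH:9].c1ccc([CH:6]=[S:2])cc1` the forecaster thought of O9 as an internal base. As drawn, from left to right, this step is a syn elimination of a thiosulfinate over five centres, giving a thiocarbonyl compound and a sulfenic acid.

B: Read the drawing for me before we go further. What is joined to what?

A: On the left, S5 carries a tert-butyl group and is double-bonded to O9. S5 is bonded to S2, S2 is bonded to C6, and C6 carries a phenyl ring and H6. On the right stand two molecules. One holds the tert-butyl group, S5, O9 and H6, with the former H6 now on O9. The other holds C6, S2 and the phenyl ring. So H6-O9 forms, H6-C6 breaks and S2-S5 breaks. C6-S2 rises to a double bond, and S5-O9 drops to a single bond.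

B: What shape did the forecaster give the crossing, and what did it make of the height?

A: The forecaster pictured O9, S5, S2, C6 and H6 as a five-membered ring at the transition state. It reasoned that the phenyl ring on C6 should help at a benzylic hydrogen. It argued that a weak sulfur-sulfur bond would make the step easier as well. The forecaster concluded from these two points what the barrier should be.

B: And the place of the transition state along the path?

A: The forecaster judged that the two products would be of no special stability. It reasoned that the transition state should then stand near the middle of the path. It expected H6 to be about halfway across, and it expected S2-S5 to be stretched well beyond a normal length.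

B: Then to the structures. What stands at the top of the path?

A: The calculation locates a saddle point with a single imaginary frequency of 1342i cm-1. Its reacting atoms form a ring of five atoms, with an angle H6-C6-S2-S5 of 3° at the transition state. The path runs in one stage.

B: Take the sulfur-sulfur bond. How long is it?

A: The optimised structures have S2-S5 at 2.23 Å at the reactant end of the path and S2-S5 at 2.55 Å at the transition state. The forecast of 2.60 Å for S2-S5 came out 0.05 Å too long, which counts as a hit.

B: Now the hydrogen. Where does it stand between carbon and oxygen?

A: The carbon side has H6-C6 at 1.10 Å at the reactant end of the path and H6-C6 at 1.37 Å at the transition state. The oxygen side shows H6-O9 at 0.98 Å at the product end of the path and H6-O9 at 1.23 Å at the transition state. The forecast of 1.35 Å for H6-O9 came out 0.12 Å too long.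

B: Which motions make up the imaginary mode?

A: H6-C6 makes up 51% of the stretching of the three forming and breaking bonds in the imaginary mode, and H6-O9 makes up 49% of the stretching of the three forming and breaking bonds in the imaginary mode. S2-S5 makes up 0% of the stretching of the three forming and breaking bonds in the imaginary mode.

B: What do the electrons say about the bonds themselves?

A: Here, by bond order is meant the Wiberg bond order in the IAO basis, by charge the IAO charge, at B3LYP-D3(BJ)/def2-SVP. The saddle point has an H6-O9 bond order of 0.45 at the transition state and an H6-C6 bond order of 0.43. The bond order of H6-C6 at the transition state, 0.43, and that of S2-S5, 0.45, are about the same. The ring also carries a C6-S2 bond order of 1.31 at the transition state and an S5-O9 bond order of 1.11.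

B: How far has each of the three bonds come?

A: H6-O9 has made 52% of its change in bond order, and H6-C6 has made 55% of its change in bond order. S2-S5 has made 46% of its change in bond order. The three forming and breaking bonds have made 51% of their change in bond order on average, with a synchronicity of 0.95 at the transition state. The blind forecast that the transition state would be central holds: the saddle point is central. At the transition state, H6-C6 and H6-O9 are about equally far along, and along the path H6-C6 and H6-O9 change together.

B: Does the charge shift on the sulfur and oxygen of the sulfinyl group?

A: On the sulfur the calculation places 0.90 e on S5 at the reactant end of the path and 0.66 e on S5 at the transition state. On the oxygen stand -0.80 e on O9 at the reactant end of the path and -0.65 e on O9 at the transition state.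

B: That leaves the energies. How are they to be read?

A: For what comes next, unless the sentence names something else, read every energy as electronic energy with zero-point energy at ωB97M-V/def2-TZVP on geometries from B3LYP-D3(BJ)/def2-SVP in the gas phase and every barrier as measured from the reactant at its lowest located minimum. The step as a whole carries a reaction energy that comes to 16.3 kcal/mol in electronic energy with zero-point energy between the separate, relaxed molecules of the two sides at ωB97M-V/def2-TZVP//B3LYP-D3(BJ)/def2-SVP in the gas phase.

B: Does a continuum medium move the barrier?

A: For the polar medium, the barrier, counted from the reactant at its lowest located minimum, moves by 0.3 kcal/mol on the way from the gas phase into the SMD (solvation model based on density) continuum model of acetonitrile, at B3LYP-D3(BJ)/def2-SVP, in electronic energy: the two values count as about the same. For the other one, the barrier, counted from the reactant at its lowest located minimum, moves by 0.0 kcal/mol on the way from the gas phase into the SMD (solvation model based on density) continuum model of toluene, at B3LYP-D3(BJ)/def2-SVP, in electronic energy: the two values count as about the same.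

B: And how high is the barrier from one method to the next?

A: One set of structures, the saddle point and the minima on both sides as optimised at B3LYP-D3(BJ)/def2-SVP, gives a barrier in electronic energy with zero-point energy above the reactant at its lowest located minimum in the gas phase of 11.4 kcal/mol at B3LYP-D3(BJ)/def2-SVP, 15.6 kcal/mol at B3LYP-D3(BJ)/6-31G(d), 11.3 kcal/mol at PBE0-D3(BJ)/def2-SVP, 21.7 kcal/mol at ωB97X-D/def2-TZVP and 21.5 kcal/mol at ωB97M-V/def2-TZVP. The blind forecast of 27.0 kcal/mol for the barrier in electronic energy with zero-point energy above the reactant at its lowest located minimum at ωB97M-V/def2-TZVP//B3LYP-D3(BJ)/def2-SVP in the gas phase came out 5.5 kcal/mol too high.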